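`COC(=O)C[N+:2](=[CH2:8])[O-:3].C[C:6]#[CH:7]>>COC(=O)C[N:2]1[CH2:8][CH:7]=[C:6](C)[O:3]1`

`CC[N+:2](=[CH2:8])[O-:3].C[C:6]#[CH:7]>>CC[N:2]1[CH2:8][CH:7]=[C:6](C)[O:3]1`

The pair shown is made of two reactions of a single class: each time, from left to right as drawn, a 1,3-dipolar cycloaddition of a nitrone to an alkyne.

The single change between the two structures stands on N2: the (methoxycarbonyl)methyl member carries a (methoxycarbonyl)methyl group on that atom, and the ethyl member carries an ethyl group. The left-hand side of each reaction holds two molecules. One is the nitrone, in which N2 bears a formal positive charge and a double bond to the methylene carbon C8, while O3, singly bonded to N2, bears a formal negative charge. The other is the alkyne, with C6 and C7 joined by a triple bond and a methyl group on C6. The right-hand side holds one neutral molecule, with a ring of five atoms: N2, C8, C7, C6 and O3. For both members, C8-C7 and O3-C6 are new bonds on the right-hand side. No bond of the left-hand side is gone entirely: C8-N2 drops to a single bond, and C7-C6 is drawn double on the right-hand side. On both sides the varied group is bonded directly to N2, an atom whose bonds change, through a methylene carbon in each member. The ester group of the (methoxycarbonyl)methyl member stands one carbon away from N2.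

Lower means further towards the negative; at 1.0 kcal/mol or less apart, two reaction energies are too close to call; right-hand side less left-hand side, taken between the separate, relaxed molecules of the two sides: that is either member's reaction energy; structures are not part of the comparison: reactants and products are those of B3LYP-D3(BJ)/def2-SVP, and so are the harmonic frequencies; the reaction energies compared come from the single level B3LYP-D3(BJ)/def2-SVP, for the gas phase; each free energy is that of ideal gases at 1 atm and 298.15 K; both reactions join two molecules into one; the entropy lost with the free motion of two molecules enters only the free energy, with a plus sign.

The (methoxycarbonyl)methyl member has a reaction energy of -54.6 kcal/mol in electronic energy, the ethyl member one of -50.6 kcal/mol: the (methoxycarbonyl)methyl member is lower in reaction energy by 4.0 kcal/mol.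

For the reaction energy in free energy the calculation returns -37.3 kcal/mol for the (methoxycarbonyl)methyl member and -34.5 kcal/mol for the ethyl member, so that the (methoxycarbonyl)methyl member lies 2.8 kcal/mol lower.

Subtracting the (methoxycarbonyl)methyl member's reaction energy from the ethyl member's gives the energy of a formal exchange: the ethyl member's reaction forwards, the (methoxycarbonyl)methyl member's backwards.

Between electronic energy and free energy the shifts in reaction energy are +17.3 kcal/mol for the (methoxycarbonyl)methyl member, +16.1 kcal/mol for the ethyl member: the difference goes from +4.0 kcal/mol to +2.8 kcal/mol, a change of 1.2 kcal/mol.

For 480 counted pairs from 459 reactions of the class, a reaction energy shifts by 16.8 kcal/mol in the median, a difference by 0.5 kcal/mol (sizes only); eight in ten differences change by 1.1 kcal/mol at most; a lower member is named in electronic energy in 313 pairs; in free energy that member stays lower in 283, gives way in none, and the call is too close in 30; this pair was itself counted for the class.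

For one more pair from the class, take the difference in free energy to be its value in electronic energy: within 1.1 kcal/mol of that value eight times out of ten; in 283 of the 313 ranked pairs the lower member stays the same; one reaction energy alone shifts by 16.8 kcal/mol in the median, at least double the 0.5 kcal/mol of a difference; the 1.1 kcal/mol reflects how the differences scatter, not how accurate the harmonic treatment is.

The rule, applied to this pair, misses by 1.2 kcal/mol, outside the 1.1 kcal/mol allowed; the (methoxycarbonyl)methyl member stays the lower member, in electronic energy and in free energy.

How often such an estimate holds was counted on some computed cases of the class; for further cases it may hold less often.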